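What sits at the reacting atoms, straight off the drawing: `CC(C)[C:4]([C:3](C)=[O:8])=[C:5]=[O:10].[CH:7]#[CH:2]>>CC(C)[c:4]1[c:3](C)[o:8][cH:7][cH:2][c:5]1=[O:10]`. As drawn, from left to right, this step is a [4+2] cycloaddition of an alpha-oxoketene with an alkyne to a 4H-pyran-4-one.

C4 is the substituted ketene carbon: it carries an isopropyl group, is joined to C3 and is double-bonded to C5. C3 is the carbonyl carbon of an acetyl group, so it bears a methyl group and the oxygen O8. C5 is the central ketene carbon, with nothing on it beyond C4 and the terminal oxygen O10. The four-atom chain O8, C3, C4, C5 thus runs from the carbonyl oxygen into the ketene. The partner is plain acetylene: C7 and C2 are joined by a triple bond, each bears one hydrogen, and neither end has a substituent. The methyl group on C3 and the isopropyl group on C4 take part in no bond change.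

Two bonds form: O8-C7 joins the carbonyl oxygen to one alkyne carbon, and C5-C2 joins the central ketene carbon to the other. O8-C3 drops to a single bond. C4-C5 drops to a single bond. C3-C4 rises to a double bond. C7-C2 goes from triple to double. C5-O10 is drawn double on both sides of the arrow. No bond breaks outright, and no hydrogen moves.

New in the product is a six-membered ring with one oxygen in it. C7 now bears O8 and its hydrogen, and C2 bears C5 and its hydrogen.

On geometries from B3LYP-D3(BJ)/def2-SVP throughout: electronic energies in the gas phase, with barriers from the separated molecules. From B3LYP-D3(BJ)/def2-SVP to ωB97M-V/def2-TZVP this step's barrier goes from 18.7 kcal/mol to 25.6 kcal/mol: by +6.9 kcal/mol. For that change the class's median is +7.4 kcal/mol over 127 steps computed alike; eight of ten lie between +6.1 kcal/mol and +8.2 kcal/mol; this step lies inside that span. The barrier at B3LYP-D3(BJ)/def2-SVP with the class's median added came within 1.3 kcal/mol of the barrier at ωB97M-V/def2-TZVP in eight of ten or more of these steps: allow for as much on a next step of the class. On this step itself 18.7 kcal/mol with the median added gives 26.1 kcal/mol, 0.5 kcal/mol from the 25.6 kcal/mol at ωB97M-V/def2-TZVP: within that allowance; taken as it is, the barrier at B3LYP-D3(BJ)/def2-SVP misses that at ωB97M-V/def2-TZVP by 6.9 kcal/mol; this step is itself among the 127 steps counted.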